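Start with what you can read off the drawing: `COC(=O)[C:5]1=[C:3](OC(F)(F)F)[C@@H:9]2[CH:2]=[CH:11][C@H:4]1[CH2:7][CH2:8]2>>COC(=O)[c:5]1[c:3](OC(F)(F)F)[cH:9][cH:2][cH:11][cH:4]1.[CH2:7]=[CH2:8]`. As drawn, from left to right, this step is a retro-Diels-Alder loss of an alkene from a bicyclooctadiene to an arene. Which groups sit on or next to the reacting atoms? C5 carries the methyl ester group and C3 carries the trifluoromethoxy group, and these two carbons share the double bond C3-C5. C5 is bonded to C4, and C3 is bonded to C9. C4 and C9 are the two bridgeheads, each with one hydrogen, and three two-carbon bridges join them: one is C5 and C3, another is C11 and C2 with their double bond, and the third is the methylene pair C7 and C8. Which bonds break? Two of them, C9-C8 and C4-C7, the bonds that tie the methylene pair to the bridgeheads. That pair departs as ethene, `[CH2:7]=[CH2:8]`, and C7-C8 rises to a double bond. What do the other six carbons become? C4, C5, C3, C9, C2 and C11 make up the benzene ring of `COC(=O)[c:5]1[cH:4][cH:11][cH:2][cH:9][c:3]1OC(F)(F)F`. C9-C3, C9-C2, C5-C4 and C4-C11, single as drawn in the reactant, gain double-bond character there. C3-C5 and C11-C2, double as drawn in the reactant, become ring bonds of the arene. The barriers told here are electronic energies, all at B3LYP-D3(BJ)/def2-SVP; nothing was optimised in a solvent model: the gas-phase geometries are kept, and the energy in such a model is computed on them as they are; the zero of every barrier is the reactant at its lowest located minimum. In the gas phase this step's barrier is 29.2 kcal/mol; in a conductor-like polarizable continuum model of toluene it is 28.9 kcal/mol, a shift of -0.3 kcal/mol with the change of medium. Across the 158 steps counted in this class, the same change of medium shifts the barrier by -0.4 kcal/mol in the median, and by -0.6 kcal/mol to -0.1 kcal/mol in eight of ten; this step belongs to those counted and lies within that span. With a further step of the class in view, the estimate of the barrier in the conductor-like model of toluene is the value in the gas phase less 0.4 kcal/mol, the margin being 0.3 kcal/mol (so far does the span reach from its median); the margin speaks of the shift alone and leaves open whether the continuum model is right; with 0.3 kcal/mol of margin on 0.4 kcal/mol, eight cases of ten share the sign of the shift, while its size runs from -0.6 kcal/mol to -0.1 kcal/mol. Taking this step as the case, 29.2 kcal/mol less 0.4 kcal/mol is 28.8 kcal/mol, while the conductor-like model of toluene gives 28.9 kcal/mol, a distance of 0.1 kcal/mol, inside the margin; without the 0.4 kcal/mol of the rule the gap is 0.3 kcal/mol.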